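Look at the step on the board, `[H]/[N:7]=[N+:8](\[NH-:6])[C:5](=O)O>>[H]/[N:7]=[N:8]\[NH:6][C:5](=O)O`, and start with the groups: a carboxyl group, C5 with its carbonyl oxygen and its hydroxyl, sits directly on N8, and N8 also carries two nitrogens, N6 and N7. The steps of its class are taken from two public data sets and computed anew: those in which the same pattern of bonds between the same elements forms, breaks and changes in order. What is the reactant, then? It is a chain of three nitrogens, N7, N8 and N6, with N8 in the middle. N8 is drawn with a formal positive charge and N6 with a formal negative charge, so the molecule is neutral overall, with the two charges on neighbouring atoms. N6 bears one hydrogen and is joined to N8 by a single bond. N7 also bears one hydrogen and is joined to N8 by a double bond. Which bonds must change? Follow the carbon: you find C5 bonded to N8 in the reactant and to N6 in the product. So the C5-N8 bond breaks and the N6-C5 bond forms: one bond breaks, one bond forms, and the carboxyl group passes from the middle nitrogen to its neighbour. The two oxygens stay on C5 as drawn, and each hydrogen stays on its atom. What do you have at the saddle point? There N6, N8 and C5 form a ring of three atoms, and the N8-N7 bond lies outside it. And what is new in the product, `[H]/[N:7]=[N:8]\[NH:6][C:5](=O)O`? The N6-C5 bond is new: N6 now bears the carboxyl group beside its hydrogen, N8 bears no carbon, and no atom carries a formal charge.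

Electronic energies in the gas phase, barriers from the minimum at the reactant end of the path; both levels on geometries from B3LYP-D3(BJ)/def2-SVP. 0.0 kcal/mol: by so much this step's barrier moves from M06-2X/def2-TZVP, 39.2 kcal/mol, to ωB97M-V/def2-TZVP, 39.2 kcal/mol. The 59 steps of its class computed alike show -0.1 kcal/mol in the median for that change, eight of ten between -1.8 kcal/mol and +0.6 kcal/mol: this step lies inside that span. A small median move, -0.1 kcal/mol: what counts on a next step of this class computed alike is the allowance, 1.7 kcal/mol around the barrier at M06-2X/def2-TZVP with the median added: it held in eight of ten or more of these steps. On this step itself 39.2 kcal/mol with the median added gives 39.1 kcal/mol, 0.1 kcal/mol from the 39.2 kcal/mol at ωB97M-V/def2-TZVP: within that allowance; with nothing added the two barriers lie 0.0 kcal/mol apart; this step is one of the 59 steps counted.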